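`O=C[C-:8]=[NH2+:5].C[C:4]#[N:9]`

Five atoms make up the ring at the saddle point: C8, N5, H5, N9 and C4. The two starting molecules are `O=C[C-:8]=[NH2+:5]` and `C[C:4]#[N:9]`. In the one, the carbon C8 carries a formal negative charge and sits between an aldehyde group and the positively charged nitrogen N5, which holds H5. In the other, a methyl group sits on the nitrile carbon C4, which is triply bonded to N9. The product is `[H]/[N:5]=[C:8](C=O)/[C:4](C)=[N:9]\[H]`. Reading the drawings side by side gives the bookkeeping. C8-C4 forms as the new carbon-carbon bond. N9-H5 forms, while N5-H5 breaks, so the hydrogen passes from one nitrogen to the other. C4-N9 drops to a double bond. What comes out is an open chain with two imine groups on neighbouring carbons, one next to the aldehyde and one next to the methyl group.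

The saddle point and the minima on both sides of it were optimised at B3LYP-D3(BJ)/def2-SVP, and every other level is a single point on those structures. How high is the climb to this ring? And how much does that number move when the level is changed while the structures stay as they are?

A convention has to come ahead of any answer: barriers are counted from the separated molecules; unless something else is named they are given in electronic energy, in the gas phase, at B3LYP-D3(BJ)/def2-SVP.

The shifts come next, starting with the level nearest in name to that of the geometries. Set against B3LYP-D3(BJ)/def2-SVP, B3LYP/def2-SVP//B3LYP-D3(BJ)/def2-SVP raises the barrier, counted from the separated molecules, by 4.2 kcal/mol, both in electronic energy in the gas phase. Then comes the third level. Set against B3LYP-D3(BJ)/def2-SVP, ωB97M-V/def2-TZVP//B3LYP-D3(BJ)/def2-SVP raises the barrier, counted from the separated molecules, by 7.9 kcal/mol, both in electronic energy in the gas phase.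

Now the heights themselves, in the same order of levels. For the geometry's own level the calculation finds a barrier in electronic energy above the separated molecules at B3LYP-D3(BJ)/def2-SVP in the gas phase that comes to 1.3 kcal/mol. The second level has a barrier in electronic energy above the separated molecules at B3LYP/def2-SVP//B3LYP-D3(BJ)/def2-SVP in the gas phase that comes to 5.5 kcal/mol. The third single point yields a barrier in electronic energy above the separated molecules at ωB97M-V/def2-TZVP//B3LYP-D3(BJ)/def2-SVP in the gas phase that comes to 9.2 kcal/mol.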